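`N#C[C:3]1=[C:7](C#N)[C@:8]2(c3cc(F)cc(F)c3)[CH:10]=[CH:1][C@H:9]1[CH2:4][CH2:6]2`

C8-C6 and C9-C4 are the two bonds that have to be broken in `N#C[C:3]1=[C:7](C#N)[C@:8]2(c3cc(F)cc(F)c3)[CH:10]=[CH:1][C@H:9]1[CH2:4][CH2:6]2>>N#C[c:3]1[c:7](C#N)[c:8](-c2cc(F)cc(F)c2)[cH:10][cH:1][cH:9]1.[CH2:4]=[CH2:6]`, and no bond has to be made between atoms that were unbonded. As drawn, from left to right, this step is a retro-Diels-Alder loss of an alkene from a bicyclooctadiene to an arene. The reactant `N#C[C:3]1=[C:7](C#N)[C@:8]2(c3cc(F)cc(F)c3)[CH:10]=[CH:1][C@H:9]1[CH2:4][CH2:6]2` is built on two bridgehead carbons, C8 and C9, joined by three bridges of two carbon atoms each. In one bridge, C7 and C3 are doubly bonded and each carries a cyano group; C7 is attached to C8 and C3 to C9. In the second, C10 and C1 are doubly bonded and each carries one hydrogen; C10 is attached to C8 and C1 to C9. The third bridge is saturated and consists of the methylene carbons C6 and C4, with C6 attached to C8 and C4 to C9. The bridgehead C8 carries a difluorophenyl group, whose two fluorine atoms stand meta to its link to C8, and the bridgehead C9 carries one hydrogen. Both bonds that break join a methylene carbon to a bridgehead. C4-C6 rises to a double bond, and this bridge departs as ethene, `C=C`. C8-C7, C8-C10, C3-C9 and C9-C1 gain double-bond character, while C7-C3 and C1-C10, drawn as double bonds in the reactant, become ring bonds of the arene. The product `N#C[c:3]1[cH:9][cH:1][cH:10][c:8](-c2cc(F)cc(F)c2)[c:7]1C#N` has a new benzene ring of C3, C7, C8, C10, C1 and C9: C3 and C7 bear adjacent cyano groups, C8 bears the difluorophenyl group, and C10, C1 and C9 bear one hydrogen each. Electronic energies in the gas phase, barriers from the reactant at its lowest located minimum; both levels on geometries from B3LYP-D3(BJ)/def2-SVP. At M06-2X/def2-TZVP this step's barrier is 33.4 kcal/mol, at ωB97M-V/def2-TZVP 36.7 kcal/mol: a move by +3.3 kcal/mol. Eight of ten of the 112 steps of its class computed alike show a move between +2.9 kcal/mol and +3.5 kcal/mol, with a median of +3.2 kcal/mol: this step lies inside that span. The barrier at M06-2X/def2-TZVP with the class's median added came within 0.3 kcal/mol of the barrier at ωB97M-V/def2-TZVP in eight of ten or more of these steps: allow for as much on a next step of the class. On this step itself 33.4 kcal/mol with the median added gives 36.6 kcal/mol, 0.1 kcal/mol from the 36.7 kcal/mol at ωB97M-V/def2-TZVP: within that allowance; taken as it is, the barrier at M06-2X/def2-TZVP misses that at ωB97M-V/def2-TZVP by 3.3 kcal/mol; this step is one of the 112 steps counted.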